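`Cl/[CH:7]=[CH:8]/[CH:1]=[CH2:3].CC(=O)/[CH:6]=[CH:9]/Cl`

C3 and C7, the two ends of the diene `Cl/[CH:7]=[CH:8]/[CH:1]=[CH2:3]`, each have to take a new bond to C6 or C9 of the second molecule, `CC(=O)/[CH:6]=[CH:9]/Cl`. The structures fix that much and leave the pairing open. Whichever pairing is taken, C1-C8 rises to a double bond, while C3-C1, C8-C7 and C9-C6 each drop to a single bond. On the ortho pairing C3-C9 forms and C7-C6 forms, as drawn in `Cl/[CH:7]=[CH:8]/[CH:1]=[CH2:3].CC(=O)/[CH:6]=[CH:9]/Cl>>CC(=O)[C@H:6]1[C@H:7](Cl)[CH:8]=[CH:1][CH2:3][C@@H:9]1Cl`. On the meta pairing C3-C6 forms and C7-C9 forms, as drawn in `Cl/[CH:7]=[CH:8]/[CH:1]=[CH2:3].CC(=O)/[CH:6]=[CH:9]/Cl>>CC(=O)[C@H:6]1[CH2:3][CH:1]=[CH:8][C@@H:7](Cl)[C@@H:9]1Cl`. Each pairing goes by two names, exo and endo, and the four paths end in four structures: `CC(=O)[C@H]1[C@H](Cl)C=CC[C@@H]1Cl` for exo ortho, `CC(=O)[C@H]1CC=C[C@@H](Cl)[C@@H]1Cl` for endo meta, `CC(=O)[C@H]1CC=C[C@H](Cl)[C@@H]1Cl` for exo meta and `CC(=O)[C@H]1[C@@H](Cl)C=CC[C@@H]1Cl` for endo ortho. In each of the four transition states the reacting atoms form a ring of six atoms, and the acetyl carbonyl group lies s-cis to the reacting C9-C6 double bond.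

The drawings alone settle none of the rest. One word on terms before any bond is judged: by bond order is meant the Wiberg bond order in the IAO basis, by charge the IAO charge, at B3LYP-D3(BJ)/def2-SVP. How far has each new bond come at its transition state? How high is each barrier? Does any gap go with the pairing, or with the exo and endo name? Before any height is quoted, the yardstick has to be known: unless something else is named, an energy here is an electronic energy at ωB97M-V/def2-TZVP on geometries from B3LYP-D3(BJ)/def2-SVP in the gas phase, and a barrier is counted from the separated molecules.

What do the new bonds look like at the saddle point of the first path? The optimised structure has lengths of 2.07 Å for C3-C9 and 2.46 Å for C7-C6 at the transition state of the exo ortho path. How high does that structure stand? The calculation finds a barrier on the exo ortho path of 17.1 kcal/mol in electronic energy above the separated molecules at ωB97M-V/def2-TZVP//B3LYP-D3(BJ)/def2-SVP in the gas phase.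

The meta pairing has to pass the same two tests. The endo member has lengths of 2.29 Å for C3-C6 and 2.18 Å for C7-C9 at the transition state of the endo meta path, and it comes to a barrier on the endo meta path of 17.7 kcal/mol in electronic energy above the separated molecules at ωB97M-V/def2-TZVP//B3LYP-D3(BJ)/def2-SVP in the gas phase. The exo member shows lengths of 2.33 Å for C3-C6 and 2.14 Å for C7-C9 at the transition state of the exo meta path. It has a barrier on the exo meta path of 17.6 kcal/mol in electronic energy above the separated molecules at ωB97M-V/def2-TZVP//B3LYP-D3(BJ)/def2-SVP in the gas phase. Back on the ortho pairing, one member is still open. The endo form has lengths of 2.07 Å for C3-C9 and 2.46 Å for C7-C6 at the transition state of the endo ortho path, and it comes to a barrier on the endo ortho path of 16.6 kcal/mol in electronic energy above the separated molecules at ωB97M-V/def2-TZVP//B3LYP-D3(BJ)/def2-SVP in the gas phase.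

Can the two ortho paths be told apart? The barrier in electronic energy above the separated molecules at ωB97M-V/def2-TZVP//B3LYP-D3(BJ)/def2-SVP in the gas phase of the endo ortho path and that of the exo ortho path lie 0.5 kcal/mol apart, which counts as about the same. The endo ortho path and the exo ortho path lie too close to name a winner. And the meta pairing, set beside the endo ortho path? Going from the endo ortho path to the endo meta path raises the barrier in electronic energy above the separated molecules at ωB97M-V/def2-TZVP//B3LYP-D3(BJ)/def2-SVP in the gas phase by 1.1 kcal/mol, from 16.6 kcal/mol to 17.7 kcal/mol. For its exo partner, the barrier in electronic energy above the separated molecules at ωB97M-V/def2-TZVP//B3LYP-D3(BJ)/def2-SVP in the gas phase of the exo meta path lies 1.1 kcal/mol above that of the endo ortho path. Between the two meta paths, the barrier in electronic energy above the separated molecules at ωB97M-V/def2-TZVP//B3LYP-D3(BJ)/def2-SVP in the gas phase on the endo meta path, 17.7 kcal/mol, and that on the exo meta path, 17.6 kcal/mol, are about the same. Over all four, the calculation spans a range of 1.1 kcal/mol between the lowest and the highest value of the barrier in electronic energy above the separated molecules at ωB97M-V/def2-TZVP//B3LYP-D3(BJ)/def2-SVP in the gas phase in the series.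

What sets the transition states apart? Which new bond has come further on the ortho paths? C3-C9 is further along than C7-C6 at the transition state of the exo ortho path, and at the transition state of the endo ortho path, C3-C9 is further along than C7-C6. What can the distances say on the meta paths? C7-C9 at the transition state of the endo meta path, 2.18 Å, is shorter than C3-C6, 2.29 Å, and C3-C6 at the transition state of the exo meta path, 2.33 Å, is longer than C7-C9, 2.14 Å. How far along the way do the four saddle points stand? The transition state is early in all four paths.

What of the charges on the two carbons of the second molecule? The exo ortho transition state shows a charge of -0.10 e on C9 at the transition state of the exo ortho path and a charge of -0.21 e on C6. The endo meta transition state shows a charge of -0.12 e on C9 at the transition state of the endo meta path and a charge of -0.19 e on C6.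

One question remains, and it concerns the products: what reaction energy does each path come to? In rising order of the reaction energy in electronic energy between the separate, relaxed molecules of the two sides at ωB97M-V/def2-TZVP//B3LYP-D3(BJ)/def2-SVP in the gas phase: the exo ortho path, -49.3 kcal/mol; the exo meta path, -47.1 kcal/mol, and the endo ortho path, -46.6 kcal/mol, and the endo meta path, -46.5 kcal/mol, about the same.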